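Start with what sits at the reacting atoms of this step: `CN1[CH2:1][CH:4]=[C:7](c2ccoc2)[CH2:5]1>>Cn1[cH:1][cH:4][c:7](-c2ccoc2)[cH:5]1.[H][H]`.

The step drawn here, read from left to right, is a loss of dihydrogen from a five-membered ring (a 1,4-elimination across the ring).

What flanks the two carbons that give up hydrogen? In the reactant `CN1[CH2:1][CH:4]=[C:7](c2ccoc2)[CH2:5]1`, C1 and C5 are both methylene carbons, and both are bonded to the ring nitrogen, which bears a methyl group. Next to C1 stands C4, a carbon with one hydrogen. Next to C5 stands C7, which carries a furan ring, joined through a furan carbon that is not bonded to the oxygen. C4 and C7 are the two ends of the double bond in the reactant ring.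

What do you find on the other side of the arrow? You find two molecules. One is `Cn1[cH:1][cH:4][c:7](-c2ccoc2)[cH:5]1`, a pyrrole ring with a methyl group on its nitrogen and the furan ring on C7. The other is `[H][H]`, dihydrogen. Which bonds are gone? H1-C1 and C5-H5 break, so C1 and C5 each keep one hydrogen. And which bond is new? H1-H5 forms. Now write the pyrrole ring with alternating bonds: C1-C4 rises to a double bond, C7-C5 rises to a double bond, and C4-C7 drops to a single bond.

Electronic energies in the gas phase are used throughout; reaction energies are differences between the separate, relaxed molecules of the two sides; only the level of the energy changes: the geometries are those of B3LYP-D3(BJ)/def2-SVP.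

For this step the calculation gives a reaction energy of 4.0 kcal/mol at B3LYP/def2-SVP and of 5.9 kcal/mol at B3LYP-D3(BJ)/def2-SVP, a shift of +1.9 kcal/mol.

Among the 210 steps counted for this class, the median shift is +1.7 kcal/mol and eight of ten fall between +1.4 kcal/mol and +2.1 kcal/mol; this step, one of those counted, lies inside that span.

With a further step of this class in hand, the class's rule gives its reaction energy at B3LYP-D3(BJ)/def2-SVP as the one at B3LYP/def2-SVP plus 1.7 kcal/mol, usually to within 0.4 kcal/mol, that span's farthest reach from its median; the margin tells how well the one level can stand in for the other in this class, not how accurate either is.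

For this step the rule yields 4.0 kcal/mol plus 1.7 kcal/mol, that is 5.7 kcal/mol; the value computed at B3LYP-D3(BJ)/def2-SVP is 5.9 kcal/mol, a gap of 0.2 kcal/mol, inside the margin.

How often such an estimate holds was counted on some computed cases of the class; for further cases it may hold less often.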